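`[Pd:1]([Br:4])([C@H:3]([CH2:5]c1c(c2[nH]c(=O)c([nH]c2nc1)=O)Br)C(=O)OC)<-[C:2]1N(c2c(cc(cc2C)C)C)CCN1c1c(C)cc(cc1C)C`

Some things do not move on this board: the methyl ester stays on C3, and the pyridine ring stays on C5. That pyridine ring keeps its bromine, and the dione ring fused to it keeps its carbonyls and its hydrogens on nitrogen. Let us put the whole step up, with the start first and the end behind it: `[Pd:1]([Br:4])([C@H:3]([CH2:5]c1c(c2[nH]c(=O)c([nH]c2nc1)=O)Br)C(=O)OC)<-[C:2]1N(c2c(cc(cc2C)C)C)CCN1c1c(C)cc(cc1C)C>>[PdH:1]<-1(<-[CH:3](C(=O)OC)=[CH:5]1c1cnc2c(c1Br)[nH]c(=O)c([nH]2)=O)([Br:4])<-[C:2]1N(c2c(cc(cc2C)C)C)CCN1c1c(C)cc(cc1C)C`. Reading the start, we find C3 sitting on Pd1 and carrying the ester, while C5, its neighbour along the chain, carries the pyridine ring and H5. What happens here is the loss of a beta hydrogen from a palladium alkyl to the metal. We count what else the metal carries. In the starting complex Pd1 holds a dimesityl imidazolidinylidene carbene and bromide. A neural network potential named OrbMol v2 gave the geometries and energies. Now we ask which atoms take part. By the drawing, Pd1-H5 forms, and C5-H5 breaks; C5 joins Pd1 as part of the bound alkene. Does H5 already feel the metal before the step begins? Though it is not drawn, at the start H5 and C5 are already held by Pd1, an agostic contact. How do the ligands lie around Pd1 at each end? On Pd1, C3 lies opposite C2 at the start and the former H5 opposite Br4 at the end; rearranged forms were not examined. Which way do the ester and the pyridine ring point on the alkene? The bound alkene ends with its two groups on opposite sides of the double bond. With those answers we walk the path, following H5 first. How far has it left C5 at the saddle, and how firmly does Pd1 hold it? In the first minimum C5-H5 is 1.23 Å, at the transition state 1.64 Å; at the saddle point Pd1-H5 is 1.57 Å, in the second minimum 1.53 Å. What do the links from the metal to the carbon chain do? Pd1-C5 runs from 2.27 Å in the first minimum to 2.20 Å at the saddle. Pd1-C3 passes from 2.04 Å through 2.12 Å at the saddle to 2.24 Å. Does the carbon-carbon link turn into the alkene along the way? At the transition state C3-C5 is 1.41 Å; it is 1.48 Å in the first minimum and 1.36 Å in the second minimum. Do the spectators on the metal feel the change? Pd1-C2 is 2.05 Å in the first minimum, 2.02 Å at the saddle point and 1.98 Å in the second minimum, and Pd1-Br4 runs from 2.44 Å in the first minimum to 2.49 Å at the transition state and to 2.54 Å in the second minimum. What happens to the angle between the ester-bearing carbon and the bromide? The angle C3-Pd1-Br4 is 97° in the first minimum, 94° at the transition state and 87° in the second minimum. That finishes the shapes, and we turn to the energies. OrbMol v2 aims to copy ωB97M-V/def2-TZVPD, and a small network taught at this level on like steps corrected the electronic energies. Zero-point energy is missing from the electronic energies, while a hydrogen moves in this step. The zero is the first minimum, in gas-phase electronic energy. The hydrogen shift costs a climb of 1.8 kcal/mol to the saddle point. The barrier is that of a single initial conformer. The end lies 3.7 kcal/mol below the start. In one direction, forward or back, the barrier is near the error of the method.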